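`C=[CH:7][O:2][C:4](=O)[NH:9]N`

Which of the bonds among N9, C7, O2 and C4 have to be made and broken in `C=[CH:7][O:2][C:4](=O)[NH:9]N>>O=[C:4]=[O:2].C=[CH:7][NH:9]N`? In this step, as in every member of its class, a carbon-nitrogen bond forms, a carbon-nitrogen bond breaks, a carbon-oxygen bond breaks and a carbon-oxygen single bond becomes a double bond; the members are steps that start from one molecule, all from two public data sets and recomputed here. In the steps of one class the same bonds change and the same ones share an atom; the members have at most 10 non-hydrogen atoms.

What is the starting molecule? It is a single molecule built around a carbonyl carbon, C4. This carbon bears a doubly bonded oxygen and two single bonds, one to O2 and one to N9. O2 links C4 to C7, the inner carbon of a vinyl group; C7 carries one hydrogen and a double bond to a terminal methylene. N9 carries one hydrogen and an amino group. No atom in the drawn structures bears a formal charge.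

What happens at the reacting atoms? N9-C7 forms. C7-O2 breaks, and N9-C4 breaks. C4-O2 rises to a double bond. At the saddle point the reacting atoms form a ring of four atoms.

What is new in the products? The step gives two molecules. C4 and O2 end up in carbon dioxide, `O=[C:4]=[O:2]`, where C4 is doubly bonded to both oxygens. The other product, `C=[CH:7][NH:9]N`, has the vinyl group on N9.

Geometries from B3LYP-D3(BJ)/def2-SVP; on them electronic energies in the gas phase, barriers from the minimum at the reactant end of the path.

This step's barrier is 58.5 kcal/mol at B3LYP/def2-SVP and 57.5 kcal/mol at B3LYP-D3(BJ)/def2-SVP: it moves by -1.0 kcal/mol. Over 128 steps of the class, computed alike, that change has a median of -0.9 kcal/mol; its middle eight tenths run from -2.0 kcal/mol to -0.4 kcal/mol: this step lies inside that span. The class's median move, -0.9 kcal/mol, is smaller than the allowance, so it is the allowance that counts; the barrier at B3LYP-D3(BJ)/def2-SVP of a next step computed alike is estimated by its barrier at B3LYP/def2-SVP with the class's median added, give or take 1.1 kcal/mol: eight of ten or more of the counted steps lay inside. Taken as it is, this step's barrier at B3LYP/def2-SVP misses the one at B3LYP-D3(BJ)/def2-SVP by 1.0 kcal/mol; with the median added the sum reads 57.6 kcal/mol and misses by 0.1 kcal/mol: within the allowance. The 128 steps counted include this step.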